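`CO[B:3](OC)[CH2:1][C:5](C1OCCO1)=[O:9]`

Two methoxy groups sit on boron B3 and a dioxolane ring sits on the carbonyl carbon C5 in the step drawn as `CO[B:3](OC)[CH2:1][C:5](C1OCCO1)=[O:9]>>CO[B:3](OC)[O:9][C:5](C1OCCO1)=[CH2:1]`. The step drawn here, read from left to right, is a 1,3-shift of boron from carbon to oxygen in an alpha-boryl ketone. In the reactant, B3 has three neighbours: the two methoxy oxygen atoms and the methylene carbon C1. C1 carries two hydrogen atoms and is joined to C5, which places the boron on the carbon next to the carbonyl group. C5 has three neighbours as well: O9 through a double bond, C1 through a single bond, and one carbon of the ring through a single bond. The ring has five members, two oxygen atoms and three carbon atoms. Its point of attachment is the carbon between the two ring oxygens, which also carries one hydrogen, and two methylene groups link these oxygens on the other side. The reacting atoms make up the chain that runs from B3 through C1 and C5 to O9, and the two ends of this chain are the atoms that become bonded. Four bonds change along it. B3-O9 forms and B3-C1 breaks. C1-C5 rises to a double bond, and C5-O9 drops to a single bond. The methoxy groups and the ring keep all their bonds. New in the product, `[CH2:1]=[C:5]([O:9][B:3](OC)OC)C1OCCO1`, are the boron-oxygen link to O9 and the carbon-carbon double bond: B3 now bears three oxygen atoms, C1 is a methylene end, and C5 bears O9, the ring and the double bond to C1.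
Geometries from B3LYP-D3(BJ)/def2-SVP; on them electronic energies in the gas phase, barriers from the reactant at its lowest located minimum. Between M06-2X/def2-TZVP and ωB97M-V/def2-TZVP this step's barrier moves by +0.4 kcal/mol: from 30.9 kcal/mol to 31.3 kcal/mol. Of its class 64 steps are computed alike: for them that move has a median of +0.5 kcal/mol, and eight of ten lie between +0.1 kcal/mol and +1.0 kcal/mol: this step lies inside that span. A small median move, +0.5 kcal/mol: what counts on a next step of this class computed alike is the allowance, 0.5 kcal/mol around the barrier at M06-2X/def2-TZVP with the median added: it held in eight of ten or more of these steps. On this step itself 30.9 kcal/mol with the median added gives 31.4 kcal/mol, 0.1 kcal/mol from the 31.3 kcal/mol at ωB97M-V/def2-TZVP: within that allowance; without the median added the miss is 0.4 kcal/mol; this step is one of the 64 steps counted.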